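Two bonds have to be made in `COc1cccc([C:4]#[N+:9][O-:6])c1.CO[C:5]#[CH:3]>>COc1cccc(-[c:4]2[n:9][o:6][cH:3][c:5]2OC)c1`: C4-C5, which joins the nitrile carbon C4 to the alkyne carbon C5 that bears the methoxy group, and O6-C3, which joins the oxygen O6 to the terminal alkyne carbon C3. As drawn, no bond breaks outright. C4-N9 and C5-C3 are drawn as triple bonds on the left and as bonds of a ring on the right. That ring has five atoms, C4, N9, O6, C3 and C5, and C4 keeps its methoxy-substituted benzene ring as a substituent. As drawn, from left to right, this step is a 1,3-dipolar cycloaddition of a nitrile oxide to an alkyne.

At the saddle point the reacting atoms form a ring of five atoms. Its structure and the minima on both sides were optimised at B3LYP-D3(BJ)/def2-SVP. The levels M06-2X/def2-TZVP and ωB97M-V/def2-TZVP enter as single points on those structures. The discussion stays with this one saddle point and leaves open which level is right. How high is the barrier at each level? What does going from the geometry's own level to each of the others do to it? And what becomes of the reaction energy across the same levels?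

The setting, unless another is named: electronic energy, B3LYP-D3(BJ)/def2-SVP, the gas phase, with a barrier measured from the separated molecules. The shifts come ahead of the barriers themselves, one single-point level at a time. For the first of the two, from B3LYP-D3(BJ)/def2-SVP to M06-2X/def2-TZVP//B3LYP-D3(BJ)/def2-SVP the barrier, counted from the separated molecules, rises by 8.5 kcal/mol; both barriers are in electronic energy in the gas phase. For the second, from B3LYP-D3(BJ)/def2-SVP to ωB97M-V/def2-TZVP//B3LYP-D3(BJ)/def2-SVP the barrier, counted from the separated molecules, rises by 4.8 kcal/mol; both barriers are in electronic energy in the gas phase.

Now the barriers, in the same order of levels. The optimised saddle point has a barrier that comes to 11.4 kcal/mol above the separated molecules, in electronic energy at B3LYP-D3(BJ)/def2-SVP in the gas phase. The first single point on that structure yields a barrier that comes to 19.9 kcal/mol above the separated molecules, in electronic energy at M06-2X/def2-TZVP//B3LYP-D3(BJ)/def2-SVP in the gas phase. The second yields a barrier that comes to 16.2 kcal/mol above the separated molecules, in electronic energy at ωB97M-V/def2-TZVP//B3LYP-D3(BJ)/def2-SVP in the gas phase.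

The two ends of the step can be set against each other across the same levels, with the isolated reactants on one side and the isolated ring product on the other. The optimised minima give a reaction energy that comes to -84.6 kcal/mol between the separate, relaxed molecules of the two sides, in electronic energy at B3LYP-D3(BJ)/def2-SVP in the gas phase. The first single point on those minima yields a reaction energy that comes to -82.0 kcal/mol between the separate, relaxed molecules of the two sides, in electronic energy at M06-2X/def2-TZVP//B3LYP-D3(BJ)/def2-SVP in the gas phase. The second yields a reaction energy that comes to -87.2 kcal/mol between the separate, relaxed molecules of the two sides, in electronic energy at ωB97M-V/def2-TZVP//B3LYP-D3(BJ)/def2-SVP in the gas phase.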